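`Cl[C:2]#[N+:5][O-:4].C[C:8](c1ncco1)=[S:1]`

C2-S1 and O4-C8 are the bonds to be made in `Cl[C:2]#[N+:5][O-:4].C[C:8](c1ncco1)=[S:1]>>C[C@:8]1(c2ncco2)[O:4][N:5]=[C:2](Cl)[S:1]1`, while the multiple bonds C2-N5 and S1-C8 each give up one bond. The step drawn here, read from left to right, is a 1,3-dipolar cycloaddition of a nitrile oxide to a thiocarbonyl group. On the left stand two molecules. In `[O-:4][N+:5]#[C:2]Cl`, C2 carries a chlorine atom and a triple bond to N5; N5 bears a formal positive charge and is bonded to O4, which bears a formal negative charge. In `C[C:8](=[S:1])c1ncco1`, C8 is doubly bonded to S1 and carries a methyl group and an oxazole ring, a five-membered ring attached through its carbon between the ring oxygen and the ring nitrogen. On the right stands one molecule, `C[C@:8]1(c2ncco2)[O:4][N:5]=[C:2](Cl)[S:1]1`, with a new five-membered ring that runs from C8 through O4, N5, C2 and S1 back to C8. The formal charges of the nitrile oxide are absent from it. C8 has four different substituents, the methyl group, the oxazole ring, O4 and S1, and it is a stereocentre, drawn in one configuration. Both levels are run on one set of geometries, from B3LYP-D3(BJ)/def2-SVP; the comparison is of electronic energies in the gas phase; reaction energies are differences between the separate, relaxed molecules of the two sides. At M06-2X/def2-TZVP this step's reaction energy is -48.2 kcal/mol; at ωB97M-V/def2-TZVP it is -52.8 kcal/mol; that is a shift of -4.6 kcal/mol. Over 71 counted steps of this class, the same change of level shifts the reaction energy by -3.2 kcal/mol in the median, by -4.5 kcal/mol to -2.2 kcal/mol in eight of ten; among those counted, this step lies under that span. On a further step of the class, the estimate of the reaction energy at ωB97M-V/def2-TZVP is the value at M06-2X/def2-TZVP less 3.2 kcal/mol; the margin is 1.3 kcal/mol, that span's farthest reach from its median; the margin tells how well the one level can stand in for the other in this class, not how accurate either is. For this step the rule yields -48.2 kcal/mol less 3.2 kcal/mol, that is -51.4 kcal/mol; at ωB97M-V/def2-TZVP the calculation gives -52.8 kcal/mol; 1.4 kcal/mol apart, outside the margin.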